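Set two reactions side by side before anything is claimed about them. One is the cyanomethyl member, `N#CC[C:1]#[N+:9][S-:8].FC(F)(F)/[N:2]=[CH:5]/c1ccccc1>>N#CC[C:1]1=[N:9][S:8][C@H:5](c2ccccc2)[N:2]1C(F)(F)F`, and the other is the methyl member, `C[C:1]#[N+:9][S-:8].FC(F)(F)/[N:2]=[CH:5]/c1ccccc1>>C[C:1]1=[N:9][S:8][C@@H:5](c2ccccc2)[N:2]1C(F)(F)F`. What can be read from these drawings with no calculation at all? Each begins with two molecules. The first is a chain of carbon, nitrogen and sulfur, drawn with a triple bond from carbon to nitrogen, a positive charge on the nitrogen and a negative charge on the sulfur. The second is `FC(F)(F)/[N:2]=[CH:5]/c1ccccc1`, the same molecule in every member, with a trifluoromethyl group on N2 and a phenyl ring on C5.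

Which bonds have to change? Two bonds form: C1-N2 and S8-C5. C1-N9 drops to a double bond, and N2-C5 drops to a single bond. The product as drawn holds a five-membered ring of carbon, nitrogen, sulfur, carbon and nitrogen.

What, then, differs between the members? Two further chains complete the set: `FC(F)[C:1]#[N+:9][S-:8]` in the difluoromethyl member and `FC(F)(F)[C:1]#[N+:9][S-:8]` in the trifluoromethyl member. The one varied place is the group on C1, and C1 is itself a reacting atom. The difluoromethyl and trifluoromethyl members make a pair: fluorine stands on the carbon bound to C1, two atoms of it in one and three in the other. In the cyanomethyl member that carbon bears a cyano group and two hydrogens. In the methyl member it bears three hydrogens.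

Three things have to be known. How high is each barrier? Which other quantity changes from member to member? Does that quantity go along with the barrier?

Every energy needs its convention: energies are given in electronic energy at ωB97M-V/def2-TZVP//B3LYP-D3(BJ)/def2-SVP in the gas phase, unless something else is named, and a barrier is counted from the separated molecules. How high, then, is each climb? In rising order of the barrier in electronic energy above the separated molecules at ωB97M-V/def2-TZVP//B3LYP-D3(BJ)/def2-SVP in the gas phase: the cyanomethyl member, 0.5 kcal/mol; the difluoromethyl member, 2.1 kcal/mol, and the trifluoromethyl member, 2.4 kcal/mol, about the same; the methyl member, 3.6 kcal/mol. The spread across the four is a range of 3.1 kcal/mol between the lowest and the highest value of the barrier in electronic energy above the separated molecules at ωB97M-V/def2-TZVP//B3LYP-D3(BJ)/def2-SVP in the gas phase in the series.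

A sceptic asks what a second method gives. For the cyanomethyl reaction, that method yields a -4.9 kcal/mol barrier in electronic energy above the separated molecules at B3LYP-D3(BJ)/def2-SVP in the gas phase for the cyanomethyl member. Beside it stands a -1.1 kcal/mol barrier in electronic energy above the separated molecules at B3LYP-D3(BJ)/def2-SVP in the gas phase for the methyl member. Over all four, this second set covers a range of 3.8 kcal/mol between the lowest and the highest value of the barrier in electronic energy above the separated molecules at B3LYP-D3(BJ)/def2-SVP in the gas phase in the series.

One candidate for a companion quantity is the energy of the whole reaction. What does it come to in each member? In rising order of the reaction energy in electronic energy between the separate, relaxed molecules of the two sides at ωB97M-V/def2-TZVP//B3LYP-D3(BJ)/def2-SVP in the gas phase: the cyanomethyl member, -46.6 kcal/mol, and the trifluoromethyl member, -46.3 kcal/mol, and the difluoromethyl member, -45.8 kcal/mol, about the same; the methyl member, -41.2 kcal/mol.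

The next candidates belong to the transition state, and their terms need defining: the bond orders are of Wiberg's kind, in the IAO basis and the charges are IAO charges, at B3LYP-D3(BJ)/def2-SVP. Where on the path does that point lie? The transition state is early in all four members.

What does C1, the atom bearing the varied group, carry at that point? In rising order of the charge on C1 at the transition state: the trifluoromethyl member, 0.07 e; the difluoromethyl member, 0.11 e; the cyanomethyl member, 0.16 e; the methyl member, 0.19 e. Does that charge go along with the barrier?

Among the four members, in three of the five pairs that differ in both, the lower barrier in electronic energy above the separated molecules at ωB97M-V/def2-TZVP//B3LYP-D3(BJ)/def2-SVP in the gas phase goes with the less positive charge on C1 at the transition state, in the other two with the more positive: the two do not go one way together.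

N2, the atom that meets C1, deserves its own look. In the two reactions we began with, the calculation has -0.33 e on N2 at the transition state of the cyanomethyl member and -0.34 e on N2 at the transition state of the methyl member. The remaining pair shows -0.32 e on N2 at the transition state of the difluoromethyl member and -0.30 e on N2 at the transition state of the trifluoromethyl member.

That leaves the two new bonds, and the question of how far each has come in each member. In the methyl member, C1-N2 has made 31% of its change in bond order at the transition state of the methyl member, and S8-C5 has made 34% of its change in bond order. Turning to the difluoromethyl member, C1-N2 has made 32% of its change in bond order at the transition state of the difluoromethyl member, and S8-C5 has made 25% of its change in bond order. For the trifluoromethyl member, C1-N2 has made 29% of its change in bond order at the transition state of the trifluoromethyl member, and S8-C5 has made 21% of its change in bond order. In the cyanomethyl member, C1-N2 has made 30% of its change in bond order at the transition state of the cyanomethyl member, and S8-C5 has made 28% of its change in bond order. What can be said of that pair of bonds? C1-N2 and S8-C5 are about equally far along at the transition state of the cyanomethyl member.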